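`O=C1CC[N+:4](=[CH2:5])[N-:8]1.O=C[CH:2]=[CH2:7]>>O=C[C@H:2]1[CH2:5][N:4]2CCC(=O)[N:8]2[CH2:7]1`

`O=C1CC[N+:4](=[CH2:5])[N-:8]1.C[CH:2]=[CH2:7]>>C[C@@H:2]1[CH2:5][N:4]2CCC(=O)[N:8]2[CH2:7]1`

The two reactions drawn here belong to one class: read from left to right, each is a 1,3-dipolar cycloaddition of an azomethine imine to an alkene.

Both reactions start from the same azomethine imine, and I read it as a five-membered ring: two adjacent nitrogens, two methylene carbons and a carbonyl carbon bonded to N8. N8 carries the formal negative charge; N4 carries the formal positive charge and a double bond out of the ring to the methylene carbon C5. The other molecule in each reaction is a three-carbon alkene with a methylene end, C7, double-bonded to C2. The bond work is the same in both members: C5-C2 forms and N8-C7 forms, while C5-N4 drops to a single bond and C2-C7 drops to a single bond. No bond breaks outright. The one change is the group on C2: the alkene is propenal in the formyl member, where C2 bears the formyl group, and propene in the methyl member, where C2 bears the methyl group. That group sits directly on an atom of the new C5-C2 bond. Each product has two five-membered rings that share the nitrogen-nitrogen bond, with both nitrogens neutral. The new ring runs through C2, which keeps its formyl or methyl group as a side chain and is drawn as a stereocentre.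

Two barriers that lie 1.0 kcal/mol or less apart count as too close to call; the energies at both levels rest on the geometries optimised at B3LYP-D3(BJ)/def2-SVP; the two barriers have the same kind of zero: the separated molecules; every barrier below is an electronic energy in the gas phase. Each member's transition state is the endo one; the exo paths are not compared here.

At M06-2X/def2-TZVP the calculation gives 3.1 kcal/mol for the formyl member and 13.4 kcal/mol for the methyl member, a gap of 10.3 kcal/mol with the formyl member as the lower.

At ωB97M-V/def2-TZVP one finds a barrier of 2.6 kcal/mol for the formyl member and of 12.6 kcal/mol for the methyl member, a gap of 10.0 kcal/mol with the formyl member as the lower.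

The barriers move by -0.5 kcal/mol for the formyl member and by -0.8 kcal/mol for the methyl member between M06-2X/def2-TZVP and ωB97M-V/def2-TZVP; taken as the methyl member's barrier less the formyl member's, the gap is +10.3 kcal/mol at M06-2X/def2-TZVP and +10.0 kcal/mol at ωB97M-V/def2-TZVP, a move of 0.3 kcal/mol.

Among 242 counted pairs that 267 reactions of the class form, a barrier's move has a median size of 0.7 kcal/mol, a gap's move one of 0.2 kcal/mol, and eight of ten gaps move by no more than 0.4 kcal/mol; 189 of the pairs have a gap that is called at M06-2X/def2-TZVP: at ωB97M-V/def2-TZVP the order is kept in 182 of these, turned round in none and too close to call in 7; this pair is among those counted.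

When a further pair of the class is taken up, the gap at M06-2X/def2-TZVP stands for the gap at ωB97M-V/def2-TZVP, give or take 0.4 kcal/mol in eight cases of ten; against a gap's 0.2 kcal/mol, a barrier's own median move is 0.7 kcal/mol: twice as much or more; the 0.4 kcal/mol comes from the spread of the gaps' moves and says nothing of the error of either level.

This pair's gap moves by 0.3 kcal/mol, within the allowance of 0.4 kcal/mol; the order of the two holds, with the formyl member the lower at M06-2X/def2-TZVP as at ωB97M-V/def2-TZVP.

How often such an estimate holds was counted on some computed cases of the class; for further cases it may hold less often.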